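The question is this: how high is the barrier of the step `Fc1ccc(Nc2nc(-c3ccncc3)c(C[OH:9])s2)cc1C(F)(F)F.CC(C)[C:6](=O)[n+:8]1ccc(N2CCCC2)cc1.CC(C)C(=O)[O-:7]>>CC(C)[C:6](=O)[O:9]Cc1sc(Nc2ccc(F)c(C(F)(F)F)c2)nc1-c1ccncc1.CC(C)C(=O)[OH:7].c1c[n:8]ccc1N1CCCC1`, and how long are O9-C6 and O9-H9 at its transition state?

The forecaster could see the structures, the bonds that change and what was asked, and it could see no number of the calculation. The step is an acyl transfer from an acyl pyridinium ion to an alcohol, with a carboxylate taking the proton. O9 is the hydroxyl oxygen of the substrate and H9 is its hydrogen. C6 is the carbonyl carbon of the isobutyryl pyrrolidinopyridinium, N8 is the ring nitrogen of that cation, and O7 is an oxygen of the isobutyrate. Two bonds form, O9-C6 and H9-O7, and two break, C6-N8 and O9-H9.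

The forecaster reasoned that the reactants would lie in the gas phase as a tightly bound ion pair. It expected this charge stabilisation to be partly lost once the charges were neutralised. It also expected the proton transfer to the carboxylate to compensate by making the oxygen much more nucleophilic. The forecaster thought that the pyrrolidino group would donate strongly into the ring. That donation should make the acyl pyridinium less electrophilic and the pyridine a poorer leaving group. The forecaster judged the barrier from two opposing points: the step should annihilate charge with strong help from the base, and it should begin from a well-stabilised pair. The forecaster expected O9-C6 at the saddle to be largely formed but longer than a normal single bond. It reasoned that the carboxylate would be a strong base in the gas phase, so the proton should have moved appreciably from O9 towards O7. The forecaster expected O9-H9 to be stretched as a result, with the proton roughly shared but somewhat closer to O9.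

Coordinates and energies were produced by a neural network potential named OrbMol v2. The potential aims to copy ωB97M-V/def2-TZVPD. Every electronic energy carries a correction from a small network trained on related steps at the potential's target DFT level. Counting starts at the starting minimum, in gas-phase electronic energy; at the start of the path the molecules form one complex.

For the height of the step, the calculation gives a barrier of 7.0 kcal/mol. The blind guess of 13.0 kcal/mol for the barrier was 6.0 kcal/mol too high. Next comes a reaction energy that comes to -19.1 kcal/mol between the two end minima, with the products still together as one complex. The barrier starts from one arrangement and conformer of the partners, and a lower one may exist.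

Now the geometry and the bonding of the saddle point. The Wiberg bond orders are those of GFN2-xTB. The transition state carries C6-N8 with a bond order of 0.83 in the transition state and H9-O7 with a bond order of 0.49. The same structure carries O9-C6 with a bond order of 0.29 and O9-H9 with a bond order of 0.34.

At the pyridine nitrogen, the optimised structures have a C6-N8 distance of 1.47 Å at the reactant end of the path and a C6-N8 distance of 1.53 Å in the transition state. At the receiving oxygen O7, the product has an H9-O7 distance of 0.97 Å at the path's product end and the transition state has an H9-O7 length of 1.16 Å in the transition state.

The carbonyl carbon and the hydroxyl oxygen come next: the product has an O9-C6 length of 1.36 Å at the end of the path and the transition state has O9-C6 of length 2.02 Å in the transition structure. The forecast of 1.75 Å for O9-C6 was 0.27 Å too short.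

For the proton on O9, the reactants have O9-H9 measuring 1.01 Å at the path's reactant end and the transition state has O9-H9 at 1.26 Å at the saddle point. The forecast of 1.20 Å for O9-H9 turned out 0.06 Å too short. The guess that the proton would be closer to O9 did not hold, as it lies closer to O7 at this saddle. Electronic energies include no zero-point energy, while a hydrogen moves in this step. The path ends with the pyridine off the carbon, and a shallow adduct in between cannot be ruled out at the reference level.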